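In the six-membered lactone `C[Si](C)(C)O[C:8]1=[CH:4][CH2:1][C:6](=O)[O:5][CH2:7]1`, a trimethylsilyloxy group sits on C8, which carries the ring double bond to C4 and a single bond to the methylene carbon C7. C7 holds the ring oxygen O5, O5 is bonded to the carbonyl carbon C6, and C6 is joined to the methylene carbon C1, which closes the ring at C4. The whole step is drawn as `C[Si](C)(C)O[C:8]1=[CH:4][CH2:1][C:6](=O)[O:5][CH2:7]1>>C[Si](C)(C)O[C:8]([CH:4]=[CH2:1])=[CH2:7].O=[C:6]=[O:5]`. As drawn, from left to right, this step is a retro-hetero-Diels-Alder loss of carbon dioxide from a 3,6-dihydro-2-pyranone to a diene.

The two bonds that break are C1-C6 and C7-O5. C1-C4 and C8-C7 each rise to a double bond, C4-C8 drops to a single bond, and O5-C6 rises to a double bond. C6 and O5 leave with the carbonyl oxygen as carbon dioxide, and the remaining four carbons stay behind as the diene.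

The forecaster reasoned, probably mistakenly since the silyloxy group on C8 donates through the ring double bond to C4 rather than to C7, that this group would push electron density toward the breaking C7-O5 bond and help the cleavage. Even so, one would expect the forming pi bonds to repay only part of the cost of breaking a carbon-carbon single bond and a strong carbon-oxygen ester bond at the transition state, and the remainder should appear in the barrier. The forecaster expected the step to be downhill in electronic energy, since carbon dioxide and a conjugated silyloxy diene should be very stable products; it reasoned that losing the ring would add to that gain.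

For all that follows, barriers are counted from the reactant at its lowest located minimum; unless something else is named they are given in electronic energy, in the gas phase, at ωB97M-V/def2-TZVP//B3LYP-D3(BJ)/def2-SVP. The calculation finds a 47.0 kcal/mol barrier in electronic energy above the reactant at its lowest located minimum at ωB97M-V/def2-TZVP//B3LYP-D3(BJ)/def2-SVP in the gas phase. The blind forecast of 38.0 kcal/mol for the barrier in electronic energy above the reactant at its lowest located minimum at ωB97M-V/def2-TZVP//B3LYP-D3(BJ)/def2-SVP in the gas phase lies 9.0 kcal/mol under the calculated value.

Other levels can be set beside this one on the same structures: on the geometries optimised at B3LYP-D3(BJ)/def2-SVP, the saddle point's and those of the minima on both sides, the barrier in electronic energy above the reactant at its lowest located minimum in the gas phase comes to 41.1 kcal/mol at B3LYP-D3(BJ)/def2-SVP, 38.6 kcal/mol at B3LYP-D3(BJ)/def2-TZVP, 49.3 kcal/mol at M06-2X/6-31G(d), 44.6 kcal/mol at PBE0-D3(BJ)/def2-TZVP and 47.0 kcal/mol at ωB97M-V/def2-TZVP. Taking the shifts in turn, in electronic energy in the gas phase, the change from B3LYP-D3(BJ)/def2-SVP to B3LYP-D3(BJ)/def2-TZVP//B3LYP-D3(BJ)/def2-SVP lowers the barrier, counted from the reactant at its lowest located minimum, by 2.5 kcal/mol. Next, in electronic energy in the gas phase, the change from B3LYP-D3(BJ)/def2-SVP to PBE0-D3(BJ)/def2-TZVP//B3LYP-D3(BJ)/def2-SVP raises the barrier, counted from the reactant at its lowest located minimum, by 3.5 kcal/mol. For the third, in electronic energy in the gas phase, the change from B3LYP-D3(BJ)/def2-SVP to M06-2X/6-31G(d)//B3LYP-D3(BJ)/def2-SVP raises the barrier, counted from the reactant at its lowest located minimum, by 8.2 kcal/mol.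

The path closes with a reaction energy of 1.1 kcal/mol in electronic energy between the minima at the two ends of the path at ωB97M-V/def2-TZVP//B3LYP-D3(BJ)/def2-SVP in the gas phase. The optimisation itself yields a reaction energy of 0.6 kcal/mol in electronic energy between the minima at the two ends of the path at B3LYP-D3(BJ)/def2-SVP in the gas phase. The separated molecules show a reaction energy of 0.4 kcal/mol in electronic energy between the separate, relaxed molecules of the two sides at ωB97M-V/def2-TZVP//B3LYP-D3(BJ)/def2-SVP in the gas phase. On the energy of the overall change, the blind forecast of -10.0 kcal/mol for the reaction energy in electronic energy between the separate, relaxed molecules of the two sides at ωB97M-V/def2-TZVP//B3LYP-D3(BJ)/def2-SVP in the gas phase lies 10.4 kcal/mol under the calculated value.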